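How far apart do the E-alkene path and the Z-alkene path stand when the ring of `C[C:6]1=[C:1](C)[C@H:4](C2CC2)[C:3]1=O` opens? The ring holds four carbons: C3, C4, C1 and C6. C3 carries the carbonyl oxygen, C4 carries a hydrogen and a cyclopropyl group, and C1 and C6 each carry a methyl group and share the ring's double bond. On the E-alkene path the step as drawn is `C[C:6]1=[C:1](C)[C@H:4](C2CC2)[C:3]1=O>>C[C:6](/[C:1](C)=[CH:4]/C1CC1)=[C:3]=O`.

Exactly one bond is drawn as breaking, and that is C3-C4. The bonds that remain then rearrange: C3-C6 rises to a double bond, C1-C4 rises to a double bond, and C6-C1 drops to a single bond. Once open, the four former ring carbons form a chain in the sequence C3, C6, C1, C4, with a double bond at each end and a single bond in the middle. C3 ends as the central carbon of a ketene, doubly bonded to both C6 and oxygen. The cyclopropyl group stays on C4, its own ring of three carbons untouched, and the methyl groups stay where they were.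

The two paths share all of these bond changes, and each goes by the name of the alkene it delivers. The products are `C[C:6](=[C:3]=O)/[C:1](C)=[CH:4]/C1CC1` on the E-alkene path and `C[C:6](=[C:3]=O)/[C:1](C)=[CH:4]\C1CC1` on the Z-alkene path, and they differ in the arrangement across C1-C4. The drawings leave several questions open. How high is the barrier on each path? Where on each path does the transition state stand? Do the two ends of the breaking bond carry different charges there? How do the two products stand in energy against the reactant?

Throughout this discussion, energies are given in electronic energy at ωB97M-V/def2-TZVP//B3LYP-D3(BJ)/def2-SVP in the gas phase and a barrier is counted from the reactant at its lowest located minimum, unless something else is named. Turning to the barriers themselves, from the E-alkene path to the Z-alkene path the barrier in electronic energy above the reactant at its lowest located minimum at ωB97M-V/def2-TZVP//B3LYP-D3(BJ)/def2-SVP in the gas phase goes up by 4.1 kcal/mol, from 30.5 kcal/mol to 34.6 kcal/mol. On that computed gap, the E-alkene path is favoured over the Z-alkene path, of the paths computed.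

In what, then, do the two transition states differ? A definition comes in here: the charges are IAO charges and the bond orders are of Wiberg's kind, in the IAO basis, at B3LYP-D3(BJ)/def2-SVP. Does the saddle point stand at a different place on the two paths? The transition state is central in both paths. The breaking bond joins C3 to C4, and the charges on these two atoms are the next thing to compare. The two paths are about the same in the charge on C3 and the charge on C4, all at the transition state.

The products offer a further comparison, each measured against its reactant. The reaction energy in electronic energy between the reactant and the product, each at its lowest located minimum at ωB97M-V/def2-TZVP//B3LYP-D3(BJ)/def2-SVP in the gas phase on the Z-alkene path, 6.6 kcal/mol, is higher than that on the E-alkene path, 5.2 kcal/mol.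

How far does the gap in barriers hang on the method? A further comparison rests on the method used for the geometries, where the barrier in electronic energy above the reactant at its lowest located minimum at B3LYP-D3(BJ)/def2-SVP in the gas phase on the Z-alkene path, 31.5 kcal/mol, is higher than that on the E-alkene path, 27.1 kcal/mol.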